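Start with what the drawing shows: `CO[C:2](=[CH2:4])[O:3][CH2:6][C:9]#[C:8]c1ccccc1>>CO[C:2]([CH2:4][C:8](c1ccccc1)=[C:9]=[CH2:6])=[O:3]`. C2 bears a methoxy group and O3, and its double bond runs to the methylene end C4. O3 leads on to the methylene carbon C6, C6 is joined to the alkyne carbon C9, and the other alkyne carbon, C8, bears a phenyl group. On the right of the arrow C2 holds the methoxy group and a double bond to O3, C4 is a methylene between C2 and C8, and C8, C9 and C6 make up an allene with the phenyl group on C8.

As drawn, from left to right, this step is a propargyl Claisen-type [3,3]-sigmatropic rearrangement to an allene.

Across the arrow C4-C8 forms and O3-C6 breaks, C2-O3 rises to a double bond, C4-C2 drops to a single bond, C6-C9 rises to a double bond and C9-C8 drops to a double bond. At the transition state the atoms C4, C2, O3, C6, C9 and C8 form a ring of six atoms.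

What would anyone expect from these structures alone? The forecaster expected a single transition state and no intermediate, with both bonds changing in one stage. It reasoned that the methoxy group on C2 would ease the breaking of O3-C6 and lower the barrier. It argued that the alkyne would accept the new bond less readily and would cost some energy. The forecaster concluded that the barrier should come from weighing the methoxy group against the alkyne. The forecaster reasoned that the new ester carbonyl would make the step downhill and that the transition state should lie in the middle of the path. The forecaster expected O3-C6 to change before C4-C8 because the methoxy group would loosen the carbon-oxygen bond.

Now the calculation. Energies are given in electronic energy at B3LYP-D3(BJ)/def2-SVP in the gas phase and a barrier is counted from the minimum at the reactant end of the path, unless something else is named. Further, by bond order is meant the Wiberg bond order in the IAO basis.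

Where does the transition state lie? The transition state comes at 34% of the stretch of the path in which the bonds change.

And what do C4-C8 and O3-C6 look like at that place? Once 34% of the stretch of the path in which the bonds change lies behind, the electronic energy at B3LYP-D3(BJ)/def2-SVP in the gas phase has come to 18.7 kcal/mol above the minimum at the reactant end of the path; C4-C8 measures 2.35 Å (bond order 0.26), O3-C6 measures 1.79 Å (0.52). The blind forecast that the transition state would be central does not hold: at the transition state the two forming and breaking bonds stand, on average, at 35% of their change in bond order; under 40% counts as early and over 60% as late, so it is early; the per cent of the stretch measures something else, the place on the way.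

How high does the climb go? The calculation yields a 23.6 kcal/mol barrier in electronic energy above the minimum at the reactant end of the path at ωB97M-V/def2-TZVP//B3LYP-D3(BJ)/def2-SVP in the gas phase. Beside it stands an 18.7 kcal/mol barrier in electronic energy above the minimum at the reactant end of the path at B3LYP-D3(BJ)/def2-SVP in the gas phase. The blind forecast of 26.0 kcal/mol for the barrier in electronic energy above the minimum at the reactant end of the path at B3LYP-D3(BJ)/def2-SVP in the gas phase was 7.3 kcal/mol too high.

Do C4-C8 and O3-C6 change together, or does one run ahead? At the transition state, C4-C8 is less advanced than O3-C6. O3-C6 is half changed at 38% of the stretch of the path in which the bonds change, and C4-C8 is half changed at 52% of that stretch. On the sequence of the two bonds, the blind forecast that O3-C6 would change before C4-C8 along the path has the numbers leaning its way: they put O3-C6 ahead, though not by enough on every measure for a firm call. The forecast that the path would run in one stage holds: along the path the bonds change in one stage.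

Further along, what remains of O3-C6, and how short has C4-C8 become? Once 96% of the stretch of the path in which the bonds change lies behind, the electronic energy at B3LYP-D3(BJ)/def2-SVP in the gas phase has come to 17.7 kcal/mol below the minimum at the reactant end of the path; C4-C8 measures 1.63 Å (bond order 0.90), O3-C6 measures 2.36 Å (0.04).

The path goes on beyond the point at 96% of that stretch: the energy there is still 23.5 kcal/mol above the minimum at the product end of the path. The step shows a reaction energy that comes to -41.2 kcal/mol in electronic energy between the minima at the two ends of the path at B3LYP-D3(BJ)/def2-SVP in the gas phase.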